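What lies at the reactant end of the path, before any bond has started to change? Two partners lie there, each still whole, and the step that starts from them is drawn as `O=[C:2]=[CH:8]F.FC[CH:3]=[O:4]>>O=[C:2]1[C@H:8](F)[C@@H:3](CF)[O:4]1`. The step drawn here, read from left to right, is a [2+2] cycloaddition of a ketene with a carbonyl compound to a beta-lactone.

What does the ketene bring to the step? Its central carbon, C2, carries two double bonds, one to an unlabelled oxygen and one to C8. C8 is the outer carbon of the ketene, and it bears one fluorine and one hydrogen. So a fluorine stands directly on a reacting atom.

What does the aldehyde bring? C3 is its carbonyl carbon, double-bonded to O4. C3 bears one hydrogen and a fluoromethyl group, so the second fluorine stands on the methylene carbon joined to C3, one carbon away from a reacting atom. O4 is bonded to C3 alone and bears no other group.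

Which bonds form? There are two. C8-C3 forms between the outer carbon of the ketene and the carbonyl carbon of the aldehyde. C2-O4 forms between the central carbon of the ketene and the oxygen of the aldehyde. Each new bond joins an atom of one partner to an atom of the other.

What becomes of the double bonds at these atoms? C8-C2 drops to a single bond. C3-O4 drops to a single bond. Each of these two pairs of atoms stays bonded, so nothing breaks in the drawing. The double bond from C2 to the unlabelled oxygen stands unchanged in the product as drawn.

What does the product look like? The product has a four-membered ring of three carbons and one oxygen. Going round it, C2 is joined to C8, C8 to C3, C3 to O4, and O4 back to C2. C2 carries the carbonyl oxygen and no other group. C8 bears its fluorine and hydrogen, and C3 bears its fluoromethyl group and hydrogen. C8 and C3 are neighbours in the ring, and each is a stereocentre with its configuration given in the drawing.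

How far along the path between these two ends does the saddle point lie, and where does this step stand among its like?

At B3LYP-D3(BJ)/def2-SVP in the gas phase: electronic energies, counted from the complex of the two partners; a bond's progress is the share made of its change in Wiberg bond order between the path's two ends. The step has a barrier of 15.9 kcal/mol and a reaction energy of -37.9 kcal/mol. At the saddle point C8-C3 measures 2.38 Å (bond order 0.25) and C2-O4 measures 1.85 Å (bond order 0.37). 30%: so far, on the mean, the two forming bonds have come at the saddle point; over 342 steps of the class, computed alike, the median is 34%, and the middle eight tenths run from 29% to 41%: this step lies at the lower edge of that span, within a point of its end. Up to a reaction energy of -30.7 kcal/mol, their median, these steps make up the more downhill half, with saddle points at a median of 32%; the other half at 36%: 4 points apart, the more downhill half the less far along, but step by step the tie is weak (a correlation of +0.33 between reaction energy and progress; under +0.50): in this class the two halves do not part clearly; this step is of the more downhill half. Beside two other classes computed alike, from the most downhill on, each with its median reaction energy and the median of how far the bonds have come at its saddle points: 46 steps of the kind a 1,3-dipolar cycloaddition of a nitrile ylide to an alkyne: -91.5 kcal/mol, 16%; this step's own class, 342 steps: -30.7 kcal/mol, 34%; 210 steps of the kind an electrocyclic ring opening of a cyclobutene: -9.5 kcal/mol, 45%. Within 7 points of the median of this step's class: there lie eight of ten or more of its steps, and so much a next step of the class has to allow for.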